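`COC(=O)[C:2]1=[CH:4][CH:1]=[CH:7][CH2:3][S:8]1>>COC(=O)[C:2](/[CH:4]=[CH:1]\[CH:7]=[CH2:3])=[S:8]`

`C1CCC([C:2]2=[CH:4][CH:1]=[CH:7][CH2:3][S:8]2)C1>>C1CCC([C:2](=[S:8])/[CH:4]=[CH:1]\[CH:7]=[CH2:3])C1`

The pair shown is made of two reactions of a single class: from left to right as drawn, a six-electron ring opening of a 2H-thiopyran, in which the bond from sulfur to the saturated ring carbon breaks, to an open-chain thiocarbonyl compound with a cis middle double bond each time.

Both the methoxycarbonyl member and the cyclopentyl member share one reacting skeleton, and the changes in its bonds are the same in each. The left-hand side of each reaction is a six-membered ring containing one sulfur atom and one methylene carbon. Its atoms run S8, C2, C4, C1, C7 and C3, and C3 closes the ring back to S8, with double bonds at C4-C2 and C7-C1. The right-hand side is an open chain that runs from S8 through C2, C4, C1 and C7 to the terminal methylene carbon C3. The S8-C3 bond breaks, which opens the ring. S8-C2 rises to a double bond, giving the thiocarbonyl group. C1-C4 rises to a double bond, and C3-C7 rises to a double bond. C4-C2 drops to a single bond, and C7-C1 drops to a single bond. The one group changed is the substituent on C2: a methoxycarbonyl group in the methoxycarbonyl member and a cyclopentyl group in the cyclopentyl member. On the left-hand side this group sits on C2, a ring atom whose bonds change and a neighbour of S8. On the right-hand side it sits on C2 as well, the carbon of the thiocarbonyl group.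

The four reaction energies are electronic energies, computed at B3LYP-D3(BJ)/def2-SVP; which member has the lower, that is the more negative, reaction energy is said only for differences above 1.0 kcal/mol; both reaction energies are defined alike: the difference between the reactant and the product, each at its lowest located minimum, with the left-hand side subtracted; the same structures, those optimised in the gas phase, are used in both media.

Taken in the gas phase, the reaction energy is 19.2 kcal/mol in the methoxycarbonyl member's case and 15.6 kcal/mol in the cyclopentyl member's: the cyclopentyl member is lower in reaction energy by 3.6 kcal/mol.

The reaction energies in a conductor-like polarizable continuum model of acetonitrile are 19.3 kcal/mol (the methoxycarbonyl member) and 14.6 kcal/mol (the cyclopentyl member): a difference of 4.7 kcal/mol, and the cyclopentyl member lies lower.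

Subtracting the methoxycarbonyl member's reaction energy from the cyclopentyl member's gives the energy of a formal exchange: the cyclopentyl member's reaction forwards, the methoxycarbonyl member's backwards.

As the medium changes, the methoxycarbonyl member's reaction energy shifts by +0.1 kcal/mol, the cyclopentyl member's by -1.0 kcal/mol; the difference reads -3.6 kcal/mol in the gas phase and -4.7 kcal/mol in the conductor-like model of acetonitrile and so changes by 1.1 kcal/mol.

For this class the count runs over 222 pairs, which draw on 205 reactions: by size, reaction energies shift by 1.5 kcal/mol in the median and differences change by 0.6 kcal/mol; eight in ten differences change by no more than 1.3 kcal/mol; 181 pairs can be ranked in the gas phase, and in the conductor-like model of acetonitrile the ranking is unchanged in 173, reversed in none and lost, as too close, in 8; this pair is part of that count.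

For a pair of the class that was not counted, estimate the difference in the conductor-like model of acetonitrile by the one in the gas phase; eight times out of ten the two lie within 1.3 kcal/mol; in 173 of the 181 ranked pairs the lower member stays the same; for a single reaction energy the median shift is 1.5 kcal/mol, two times the difference's 0.6 kcal/mol or more; agreement between the two settings is counted; the accuracy of the continuum model is a separate matter.

Carried over unchanged, this pair's difference would be off by 1.1 kcal/mol, within the 1.3 kcal/mol allowed; the ranking is the same both times: the cyclopentyl member lies lower in the gas phase and in the conductor-like model of acetonitrile.

How often such an estimate holds was counted on some computed cases of the class; for further cases it may hold less often.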